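In the reaction as drawn, `CC/[CH:5]=[CH:4]/[O:6][CH2:9]/[CH:7]=[CH:8]\C>>CC[C@@H:5]([C@@H:8](C)[CH:7]=[CH2:9])[CH:4]=[O:6]`, an ethyl group sits on C5 and a methyl group on C8, the two carbons at the outer ends of the ether's two arms. The oxygen O6 stands between C4 and the methylene carbon C9; C5 is double-bonded to C4, and C8 to C7. The ethyl group and O6 are drawn trans across the first double bond, the methyl group and C9 cis across the second. The step drawn here, read from left to right, is a Claisen-type [3,3]-sigmatropic rearrangement of an allyl vinyl or allyl aryl ether, sulfide or amine. In this step C5-C8 forms and O6-C9 breaks. C4-O6 rises to a double bond and C5-C4 drops to a single bond, while C9-C7 rises to a double bond and C7-C8 drops to a single bond. At the saddle point the reacting atoms form a ring of six atoms, a chair. The product, `[CH2:9]=[CH:7][C@H:8](C)[C@@H:5]([CH:4]=[O:6])CC`, is an aldehyde with C4 as its carbonyl carbon, and C5 and C8 are neighbouring stereocentres. Nothing was optimised in a solvent model: the gas-phase geometries are kept, and the energy in such a model is computed on them as they are; as its zero a barrier has the reactant at its lowest located minimum; the level is B3LYP-D3(BJ)/def2-SVP throughout, and the kind of energy is electronic. This step's barrier stands at 26.5 kcal/mol in the gas phase and at 25.0 kcal/mol in a conductor-like polarizable continuum model of acetonitrile; that makes a shift of -1.5 kcal/mol. Looking at all 2,229 counted steps of this class, the shift of the barrier has -1.2 kcal/mol as its median and -2.1 kcal/mol to -0.2 kcal/mol as the span of eight in ten; this step is one of the counted; it lies within that span. For a further step that belongs to this class, take 1.2 kcal/mol off the value in the gas phase, and the result estimates that step's barrier in the conductor-like model of acetonitrile, in most cases within 1.0 kcal/mol (so far does the span reach from its median); such a margin leaves the continuum model's own error aside; with 1.0 kcal/mol of margin on 1.2 kcal/mol, eight cases of ten share the sign of the shift, while its size runs from -2.1 kcal/mol to -0.2 kcal/mol. Taking this step as the case, 26.5 kcal/mol less 1.2 kcal/mol is 25.3 kcal/mol, and the calculation in the conductor-like model of acetonitrile has 25.0 kcal/mol, a distance of 0.3 kcal/mol, inside the margin; the barrier in the gas phase, left as it is, lies 1.5 kcal/mol from the value computed in the conductor-like model of acetonitrile.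

How often such an estimate holds was counted on some computed cases of the class; for further cases it may hold less often.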